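The bonds to be made in `CCC(=O)[C:4](/[CH:5]=[CH:9]/COC[CH:1]=[CH2:6])=[CH2:8]>>CCC(=O)[C:4]1=[CH:5][C@H:9]2COC[C@@H:1]2[CH2:6][CH2:8]1` are C9-C1 and C8-C6, two new carbon-carbon bonds. Nothing in the drawing is cut outright. What is given up is double-bond character: C9-C5, C4-C8 and C1-C6 each drop to a single bond, while C5-C4 rises to a double bond. C9 and C1 already stand in one chain, joined through two methylene groups and the ether oxygen, and the ketone with its ethyl group stays on C4. The step drawn here, read from left to right, is an intramolecular Diels-Alder reaction. The product has a six-membered carbocycle fused to a five-membered ring that holds the oxygen atom.

The geometries come from B3LYP-D3(BJ)/def2-SVP: the saddle point and the minima on both sides were optimised there, and at that saddle point the ring fusion at C9-C1 is trans. Every other level named below is a single point on those structures. Two questions stay open from the drawing alone. How high is the barrier to that saddle point, and what energy separates the two ends of the step? And how far do these numbers differ when the same structures go to other levels?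

Unless something else is named, an energy here is an electronic energy at B3LYP-D3(BJ)/def2-SVP in the gas phase and a barrier is counted from the reactant at its lowest located minimum. On this footing the calculation finds a 20.1 kcal/mol barrier above the reactant at its lowest located minimum, in electronic energy at B3LYP-D3(BJ)/def2-SVP in the gas phase. Between the open chain and the fused rings lies a reaction energy that comes to -36.1 kcal/mol between the reactant and the product, each at its lowest located minimum, in electronic energy at B3LYP-D3(BJ)/def2-SVP in the gas phase.

The first single point on those structures uses M06-2X/6-31G(d). For the saddle point it yields a 22.1 kcal/mol barrier above the reactant at its lowest located minimum, in electronic energy at M06-2X/6-31G(d)//B3LYP-D3(BJ)/def2-SVP in the gas phase. For the two ends of the step it yields a reaction energy that comes to -41.5 kcal/mol between the reactant and the product, each at its lowest located minimum, in electronic energy at M06-2X/6-31G(d)//B3LYP-D3(BJ)/def2-SVP in the gas phase. With B3LYP-D3(BJ)/def2-SVP as the reference, M06-2X/6-31G(d)//B3LYP-D3(BJ)/def2-SVP gives a barrier, counted from the reactant at its lowest located minimum, that is 2.0 kcal/mol higher, in electronic energy in the gas phase.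

The second single point uses ωB97M-V/def2-TZVP. The saddle point now stands at a 23.8 kcal/mol barrier above the reactant at its lowest located minimum, in electronic energy at ωB97M-V/def2-TZVP//B3LYP-D3(BJ)/def2-SVP in the gas phase. The two ends of the step are separated by a reaction energy that comes to -39.7 kcal/mol between the reactant and the product, each at its lowest located minimum, in electronic energy at ωB97M-V/def2-TZVP//B3LYP-D3(BJ)/def2-SVP in the gas phase. With B3LYP-D3(BJ)/def2-SVP as the reference, ωB97M-V/def2-TZVP//B3LYP-D3(BJ)/def2-SVP gives a barrier, counted from the reactant at its lowest located minimum, that is 3.7 kcal/mol higher, in electronic energy in the gas phase.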